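Question: how does the cyano group of `C/[N:5]=[C:7](\N)[C@:6](C)(N)[C:4]#N` travel from carbon to nitrogen to give `C/C(N)=C(/N)N(C)C#N`, where along the path does the transition state lie, and how high is the barrier?

Start with what the drawn structures show. C6 is a quaternary carbon that carries a methyl group, an amino group, the cyano carbon C4 and the amidine carbon C7. C7 bears an amino group of its own and is double-bonded to N5, and N5 carries a methyl group. In the product the cyano group sits on N5, which keeps its methyl group. The labelled reaction is `C/[N:5]=[C:7](\N)[C@:6](C)(N)[C:4]#N>>C[N:5]([C:4]#N)/[C:7](N)=[C:6](\C)N`. The bond N5-C4 forms and the bond C6-C4 breaks. C6-C7 rises to a double bond, and C7-N5 drops to a single bond. The reacting atoms N5, C7, C6 and C4 form a ring of four atoms at the transition state.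

What would one expect from these structures alone? The forecaster pictured the cyano carbon bridging between its old and its new partner, so it expected a single transition state and a path in one stage. The forecaster reasoned that the amino and methyl groups on the quaternary carbon should support positive character there, and that the cyano group should tolerate negative character. It thought the amidine nitrogen would be a willing partner for the migrating carbon. The forecaster argued that cutting a carbon-carbon bond at a quaternary centre should be costly and that the small bridged arrangement should add to the cost, and from these opposing points it guessed its barrier. As for the sequence, it expected the old bond to stretch before the new one develops. The forecaster judged that a more stable product should move the transition state toward the reactant side, while the need to detach the cyano group should push it back, so it guessed a central one.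

Now follow the path. Two conventions are needed: energies are given in electronic energy at B3LYP-D3(BJ)/def2-SVP in the gas phase, unless something else is named, and a barrier is counted from the minimum at the reactant end of the path; charges are IAO charges and bond orders are Wiberg bond orders in the IAO basis. Look at where C4 stands between its two partners at the start of the stretch: 1% into the stretch of the path in which the bonds change, the electronic energy at B3LYP-D3(BJ)/def2-SVP in the gas phase stands at 21.8 kcal/mol above the minimum at the reactant end of the path; N5-C4 is 2.19 Å long (bond order 0.09), C6-C4 is 1.52 Å long (0.95). The next place to inspect is the top of the profile, with the same two distances and bond orders in view. There, 67% into that stretch the energy stands at 54.7 kcal/mol; N5-C4 is 1.46 Å long (bond order 0.89), C6-C4 is 1.95 Å long (0.45). On the location of the saddle point, the blind forecast that the transition state would be central does not hold: judged by how far the bond changes have come, the transition state is late. The forecast that the path would run in one stage holds: the path runs in one stage. Concerning the sequence of the two bonds, the forecast that C6-C4 would change before N5-C4 along the path has the numbers leaning against it: they put N5-C4 ahead at the transition state, though not by enough on every measure for a firm call.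

That leaves the height. The path's own level yields a barrier in electronic energy above the minimum at the reactant end of the path at B3LYP-D3(BJ)/def2-SVP in the gas phase that comes to 54.7 kcal/mol. A single-point energy on the same geometries gives a barrier in electronic energy above the minimum at the reactant end of the path at ωB97M-V/def2-TZVP//B3LYP-D3(BJ)/def2-SVP in the gas phase that comes to 59.6 kcal/mol. For the height of the climb, the blind forecast of 31.0 kcal/mol for the barrier in electronic energy above the minimum at the reactant end of the path at B3LYP-D3(BJ)/def2-SVP in the gas phase was 23.7 kcal/mol too low.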